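In `C/[CH:9]=[C:2](/O)[C:1](=[O:4])[NH:7]O>>C[CH:9]([C:2](O)=[C:1]=[O:4])[NH:7]O`, the bond to be made is N7-C9 and the bond to be broken is N7-C1. This step is classed by the bonds that change in it: a carbon-nitrogen bond forms, a carbon-nitrogen bond breaks, a carbon-carbon single bond becomes a double bond and a carbon-carbon double bond becomes a single bond; the other members are steps that start from one molecule, taken from two public data sets and computed anew, that share this pattern. For the class it counts which bonds change and which of them share an atom, nothing else in the molecule; no member has more than 9 non-hydrogen atoms.

What is the reactant? It is one open chain that holds an enol and an amide. C9 carries a methyl group and one hydrogen and is double-bonded to C2. C2 bears a hydroxyl group and a single bond to C1. C1 is the amide carbonyl carbon, double-bonded to O4 and single-bonded to N7. N7 carries one hydrogen and a hydroxyl group.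

What has to change at these atoms? N7 gives up C1 and takes C9 as its carbon partner. C2-C9 drops to a single bond, and C1-C2 rises to a double bond. At the transition state, four of the labelled atoms, N7, C1, C2 and C9, form a ring, and O4 lies outside it.

What is new in the product? It is a ketene with a hydroxyl group on C2: C1 now bears only its two double bonds, to C2 and to O4. C9 is now a saturated carbon that bears the methyl group, one hydrogen and N7.

Both barriers count from the minimum at the reactant end of the path, at B3LYP-D3(BJ)/def2-SVP in the gas phase, with geometries and harmonic frequencies of that level; in this class one molecule passes through the saddle point. At absolute zero the vibrations still hold energy, the zero-point energy; its change up to the saddle point corrects the electronic barrier. -1.3 kcal/mol: that is the correction of this step, whose barrier is 59.5 kcal/mol in electronic energy and 58.2 kcal/mol with zero-point energy. Counted over 165 of the class's steps, the correction has a median of -1.8 kcal/mol; the middle four fifths reach from -2.9 kcal/mol to -1.1 kcal/mol; the step told here lies inside that range. The rule to carry over: electronic barrier less 1.8 kcal/mol gives the barrier with zero-point energy, within 1.1 kcal/mol for at least four in five counted steps. On this step the rule predicts 57.7 kcal/mol, the calculation finds 58.2 kcal/mol, 0.5 kcal/mol away, inside the margin.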